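Which groups sit on or next to the reacting atoms in `N#Cc1ccc([C:3]2=[CH:9][C@H:1]3O[C@@H:5]2[CH:6]=[CH:8]3)cc1>>N#Cc1ccc(-[c:3]2[cH:9][cH:1]o[cH:5]2)cc1.[CH:8]#[CH:6]`? As drawn, from left to right, this step is a retro-Diels-Alder loss of an alkyne from a 7-oxanorbornadiene to a furan.

C1 and C5 are the two bridgeheads of `N#Cc1ccc(C2=C[C@@H]3C=C[C@H]2O3)cc1`. Each carries one hydrogen and the ring oxygen, which links them as a one-atom bridge. The skeleton is bicyclic, with that oxygen spanning a six-membered carbon ring.

C6 and C8 make up the unsubstituted bridge: each bears one hydrogen, and a double bond joins them. C9 and C3 make up the other two-carbon bridge, also joined by a double bond. C9 bears a hydrogen. C3 bears a para-cyanophenyl group, the one substituent on the skeleton.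

How do the two bridgeheads differ? C3 is bonded to C5, and C9 is bonded to C1. C5 therefore has the aryl-bearing carbon as its neighbour on this bridge, while C1 has the hydrogen-bearing C9.

Which bonds break? C1-C8 and C5-C6 break. Both join a bridgehead to the unsubstituted bridge, and that bridge leaves as one unit. Both carbon-oxygen bonds of the oxygen bridge stay in place. The benzene ring and the cyano group stand outside the changing bonds.

What happens to the bonds that remain? No bond forms between atoms that were not already joined. C1-C9 rises to a double bond. C3-C5 rises to a double bond. C9-C3 drops to a single bond. C6-C8 rises to a triple bond.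

What comes out? One product is ethyne, `[CH:8]#[CH:6]`, with one hydrogen on C6 and one on C8. The other is `N#Cc1ccc(-[c:3]2[cH:9][cH:1]o[cH:5]2)cc1`, a furan with the para-cyanophenyl group on C3, and with C1 and C5 as the ring carbons beside oxygen, each keeping its hydrogen.

Counted from the reactant at its lowest located minimum: electronic energies, gas phase, geometries from B3LYP-D3(BJ)/def2-SVP throughout. From M06-2X/def2-TZVP to ωB97M-V/def2-TZVP this step's barrier goes from 38.0 kcal/mol to 41.5 kcal/mol: by +3.5 kcal/mol. Eight of ten of the 193 steps of its class computed alike show a move between +3.3 kcal/mol and +4.4 kcal/mol, with a median of +3.8 kcal/mol: this step lies inside that span. In eight of ten or more of these steps the class's median, added to the barrier at M06-2X/def2-TZVP, gave the barrier at ωB97M-V/def2-TZVP to within 0.6 kcal/mol: on a next step of the class computed alike allow for that much. This step's own sum, 41.8 kcal/mol, misses its barrier at ωB97M-V/def2-TZVP by 0.3 kcal/mol: within the allowance; with nothing added the two barriers lie 3.5 kcal/mol apart; this step is itself among the 193 steps counted.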